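In the step `C=[CH:4][N@@H+:1]([C@H](C)N)[C-:2]=[CH2:9]>>C=[CH:4][C:2](=[CH2:9])[NH:1]C(C)N`, a vinyl group sits on a positively charged nitrogen, N1, and the neighbouring carbon C2 carries a negative charge.

A carbon-carbon bond forms and a carbon-nitrogen bond breaks: this step and the other members of its class, steps that start from one molecule, taken from a public data set and computed anew, share this pattern of bonds. In the steps of one class the same bonds change and the same ones share an atom; the members have at most 10 non-hydrogen atoms.

The reactant is a single open-chain molecule with these two formal charges on adjacent atoms. N1 bears four substituents: a hydrogen, the vinyl group through its carbon C4, an aminoethyl group through the carbon that also holds the amino group and a methyl group, and C2. C2 bears no hydrogen; beyond N1 its only partner is the methylene end C9, joined by a double bond. C4 carries one hydrogen and a double bond to its own methylene end. The new bond C2-C4 forms, and N1-C4 breaks, which carries the vinyl group across from N1 to the adjacent C2. In the product, a neutral molecule, the new bond links two carbon-carbon double bonds into a four-carbon diene chain with the nitrogen on an inner carbon, C2. N1 now holds three substituents, its hydrogen, C2 and the aminoethyl carbon, and carries no formal charge.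

Electronic energies in the gas phase, barriers from the minimum at the reactant end of the path; both levels on geometries from B3LYP-D3(BJ)/def2-SVP. This step's barrier reads 27.1 kcal/mol at B3LYP/def2-SVP and 27.7 kcal/mol at B3LYP-D3(BJ)/def2-SVP, a move by +0.6 kcal/mol. The class's own record, 155 steps computed alike: a median move of +0.3 kcal/mol, eight of ten from -0.3 kcal/mol to +0.8 kcal/mol: this step lies inside that span. In the median the class hardly moves, by +0.3 kcal/mol: what matters is the allowance; the barrier at B3LYP-D3(BJ)/def2-SVP of a next step computed alike is estimated by its barrier at B3LYP/def2-SVP with the class's median added, give or take 0.6 kcal/mol: eight of ten or more of the counted steps lay inside. With nothing added this step's barriers at B3LYP/def2-SVP and at B3LYP-D3(BJ)/def2-SVP lie 0.6 kcal/mol apart; with the median added the sum reads 27.4 kcal/mol and misses by 0.3 kcal/mol: within the allowance. This step is one of the 155 steps counted.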